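`C/[N+:1]([CH2-:6])=[CH:8]\[C:7](C)=O.CC[C:5]#[CH:2]`

The question is what the exchange of the ethyl group on C5 for a methoxy group does to the barrier and the transition state of this ring closure.

The ethyl member is drawn as `C/[N+:1]([CH2-:6])=[CH:8]\[C:7](C)=O.CC[C:5]#[CH:2]>>CC[C:5]1=[CH:2][CH2:6][N:1](C)[C@H:8]1[C:7](C)=O`. In `C/[N+:1]([CH2-:6])=[CH:8]\[C:7](C)=O` the methylene end C6 carries a formal negative charge. N1 carries a formal positive charge and a methyl group, and C8 is double-bonded to N1 and bears the acetyl group through C7. The alkyne `CC[C:5]#[CH:2]` has a hydrogen on C2 and the ethyl group on C5. The methoxy member has the alkyne `CO[C:5]#[CH:2]` instead, with the oxygen bound directly to C5, and the partner is the same. Two bonds form, C8-C5 and C6-C2, and C5-C2, drawn triple in the alkyne, is drawn double in the product, while N1-C8 goes from double to single. The drawn product `CC[C:5]1=[CH:2][CH2:6][N:1](C)[C@H:8]1[C:7](C)=O` holds a five-membered ring with one nitrogen. The group that varies sits on C5, an atom that gains a new bond, and C5 ends up bonded to C8, the carbon with the acetyl group.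

Reading only these structures, the forecaster reasoned that C6 would be the electron-rich end of the dipole and that C8 with its acetyl group would be the electron-poor end, which is probably the wrong way round, as the acetyl group stabilises negative charge on C8 and leaves C6 iminium-like. The forecaster expected the methoxy group to make C2 the electron-rich end of the alkyne and C5 the electron-poor end. The forecaster reasoned that the new bonds would then pair like with like at both ends, and it thought that the charge-transfer stabilisation would be largely lost. The forecaster expected the methoxy member to have the higher barrier; it reasoned that the ethyl group would bring no such conflict and that the ethyl member would lie below by a definite gap.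

Now the energies: energies are given in electronic energy at ωB97M-V/def2-TZVP//B3LYP-D3(BJ)/def2-SVP in the gas phase and a barrier is counted from the separated molecules, unless something else is named. The blind forecast that the ethyl member would have the lower barrier does not hold: the barrier in electronic energy above the separated molecules at ωB97M-V/def2-TZVP//B3LYP-D3(BJ)/def2-SVP in the gas phase for the ethyl member, 5.4 kcal/mol, is higher than that for the methoxy member, 3.5 kcal/mol. On the size of the gap, the blind forecast of 2.5 kcal/mol for the gap by which the ethyl member would lie below the other, both barriers taken in electronic energy above the separated molecules at ωB97M-V/def2-TZVP//B3LYP-D3(BJ)/def2-SVP in the gas phase, came out 4.4 kcal/mol too large. In the calculation, the barrier in electronic energy above the separated molecules at ωB97M-V/def2-TZVP//B3LYP-D3(BJ)/def2-SVP in the gas phase of the ethyl member lies 1.9 kcal/mol above that of the methoxy member.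

What do the two transition states look like? For the bonds, by bond order is meant the Wiberg bond order in the IAO basis, at B3LYP-D3(BJ)/def2-SVP. The next bond to ask about is C8-C5, the new bond at C5. On that bond, the two members are about the same in the mean share of their change in bond order that the two forming bonds have made and the share of its change in bond order that C8-C5 has made, all at the transition state. The other new bond is C6-C2, at the terminal carbon of the alkyne. There the share of its change in bond order that C6-C2 has made at the transition state of the ethyl member, 29%, is larger than that at the transition state of the methoxy member, 22%. Within the methoxy member, at the transition state of the methoxy member, C6-C2 and C8-C5 are about equally far along. How evenly do the two bonds change? The computed answer is that the synchronicity at the transition state of the ethyl member, 0.80, is smaller than that at the transition state of the methoxy member, 0.98. As to the place on the path, the transition state is early in both members.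

Where does the step end? For the two products, the reaction energy in electronic energy between the separate, relaxed molecules of the two sides at ωB97M-V/def2-TZVP//B3LYP-D3(BJ)/def2-SVP in the gas phase for the methoxy member, -83.6 kcal/mol, is lower than that for the ethyl member, -75.4 kcal/mol. For comparison, the barrier in electronic energy above the separated molecules at B3LYP-D3(BJ)/def2-SVP in the gas phase for the methoxy member, 0.8 kcal/mol, is lower than that for the ethyl member, 2.1 kcal/mol.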